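Look at the two molecules on the board today: `C=C/[CH:2]=[N+:9](/C)[O-:1]` and `C/[CH:7]=[CH:6]/C(F)(F)F`. All four paths we follow start from this same pair. Drawn for one of them, the reaction is `C=C/[CH:2]=[N+:9](/C)[O-:1].C/[CH:7]=[CH:6]/C(F)(F)F>>C=C[C@H:2]1[N:9](C)[O:1][C@H:7](C)[C@H:6]1C(F)(F)F`. What can you read off the drawing? C7 carries the methyl group and C6 carries the trifluoromethyl group. O1 and C2 end up bonded to those two alkene carbons, and the product holds a ring of five atoms. Two bonds form in every path. C2-N9 drops to a single bond, and so does C6-C7.

Then what differs? Take the pairing. In the paths named methyl-bearing carbon at oxygen, O1-C7 and C2-C6 form. In the paths named methyl-bearing carbon at carbon, O1-C6 and C2-C7 form. Each pairing also comes as endo and as exo. That gives four paths from one pair of molecules.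

One convention for what comes next: bond orders are Wiberg bond orders in the IAO basis, at B3LYP-D3(BJ)/def2-SVP. Now keep three questions in mind. How far has each new bond come at the transition state? How high is each barrier from the common zero? Which path has the lowest one?

Start with the endo methyl-bearing carbon at oxygen path, which ends in `C=C[C@@H:2]1[C@H:6](C(F)(F)F)[C@@H:7](C)[O:1][N:9]1C`. Endo and exo go by the alkene's methyl group here, and not by its trifluoromethyl group. At the transition state of each path the reacting atoms form a ring of five atoms. Here the saddle point has 2.27 Å for C2-C6 and 1.97 Å for O1-C7 at the transition state of the endo methyl-bearing carbon at oxygen path. How far along are these bonds? Here C2-C6 has covered 37% of the way to its product bond order, and O1-C7 has covered 46% of the way to its product bond order.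

Now swap the pairing. The endo methyl-bearing carbon at carbon path ends in `C=C[C@@H:2]1[C@@H:7](C)[C@H:6](C(F)(F)F)[O:1][N:9]1C`. Its saddle point shows 2.13 Å for C2-C7 and 2.03 Å for O1-C6 at the transition state of the endo methyl-bearing carbon at carbon path. In bond order, C2-C7 has covered 45% of the way to its product bond order, and O1-C6 has covered 41% of the way to its product bond order.

Go to exo. The exo methyl-bearing carbon at carbon path ends in `C=C[C@@H:2]1[C@H:7](C)[C@@H:6](C(F)(F)F)[O:1][N:9]1C`. You find 2.17 Å for C2-C7 and 2.01 Å for O1-C6 at the transition state of the exo methyl-bearing carbon at carbon path. Again in bond order, C2-C7 has covered 43% of the way to its product bond order, and O1-C6 has covered 41% of the way to its product bond order.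

The exo methyl-bearing carbon at oxygen path remains, ending in `C=C[C@H:2]1[C@H:6](C(F)(F)F)[C@@H:7](C)[O:1][N:9]1C`. Its saddle point has 2.19 Å for C2-C6 and 1.96 Å for O1-C7 at the transition state of the exo methyl-bearing carbon at oxygen path. Here C2-C6 has covered 40% of the way to its product bond order, and O1-C7 has covered 46% of the way to its product bond order.

Now, how high are the barriers? Get the convention straight: here the level is ωB97M-V/def2-TZVP//B3LYP-D3(BJ)/def2-SVP in the gas phase, energies are told in electronic energy and a barrier is measured from the separated molecules, save where something else is named. The calculation gives a barrier on the endo methyl-bearing carbon at oxygen path of 15.7 kcal/mol in electronic energy above the separated molecules at ωB97M-V/def2-TZVP//B3LYP-D3(BJ)/def2-SVP in the gas phase. Next comes a barrier on the endo methyl-bearing carbon at carbon path of 16.7 kcal/mol in electronic energy above the separated molecules at ωB97M-V/def2-TZVP//B3LYP-D3(BJ)/def2-SVP in the gas phase. Then you meet a barrier on the exo methyl-bearing carbon at carbon path of 17.5 kcal/mol in electronic energy above the separated molecules at ωB97M-V/def2-TZVP//B3LYP-D3(BJ)/def2-SVP in the gas phase. The fourth value is a barrier on the exo methyl-bearing carbon at oxygen path of 11.2 kcal/mol in electronic energy above the separated molecules at ωB97M-V/def2-TZVP//B3LYP-D3(BJ)/def2-SVP in the gas phase.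

Set the two oxygen paths of opposite shape side by side: the exo methyl-bearing carbon at oxygen path is favoured over the endo methyl-bearing carbon at oxygen path, of the paths computed. In numbers, going from the exo methyl-bearing carbon at oxygen path to the endo methyl-bearing carbon at oxygen path raises the barrier in electronic energy above the separated molecules at ωB97M-V/def2-TZVP//B3LYP-D3(BJ)/def2-SVP in the gas phase by 4.5 kcal/mol, from 11.2 kcal/mol to 15.7 kcal/mol. What about all four? The lowest barrier in electronic energy above the separated molecules at ωB97M-V/def2-TZVP//B3LYP-D3(BJ)/def2-SVP in the gas phase in the series is 11.2 kcal/mol, on the exo methyl-bearing carbon at oxygen path. Across the series you read a range of 6.3 kcal/mol between the lowest and the highest value of the barrier in electronic energy above the separated molecules at ωB97M-V/def2-TZVP//B3LYP-D3(BJ)/def2-SVP in the gas phase in the series.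

And the two carbon paths? The barrier in electronic energy above the separated molecules at ωB97M-V/def2-TZVP//B3LYP-D3(BJ)/def2-SVP in the gas phase on the endo methyl-bearing carbon at oxygen path, 15.7 kcal/mol, and that on the endo methyl-bearing carbon at carbon path, 16.7 kcal/mol, are about the same. Put the exo one beside the oxygen path of the endo shape: The barrier in electronic energy above the separated molecules at ωB97M-V/def2-TZVP//B3LYP-D3(BJ)/def2-SVP in the gas phase on the exo methyl-bearing carbon at carbon path, 17.5 kcal/mol, is higher than that on the endo methyl-bearing carbon at oxygen path, 15.7 kcal/mol.

What about the products? In rising order of the reaction energy in electronic energy between the separate, relaxed molecules of the two sides at ωB97M-V/def2-TZVP//B3LYP-D3(BJ)/def2-SVP in the gas phase: the exo methyl-bearing carbon at oxygen path, -31.6 kcal/mol, and the endo methyl-bearing carbon at carbon path, -31.1 kcal/mol, about the same; the endo methyl-bearing carbon at oxygen path, -29.8 kcal/mol, and the exo methyl-bearing carbon at carbon path, -29.7 kcal/mol, about the same.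

Where on the path do the saddle points stand? The transition state is central in all four paths. And how do the two new bonds of the exo methyl-bearing carbon at carbon path stand to each other? At the transition state of the exo methyl-bearing carbon at carbon path, C2-C7 and O1-C6 are about equally far along.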